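`CC[N:7]=[N+:5]=[N-:8].FC(F)(F)C[C:3]#[CH:4]>>CC[n:7]1[n:5][n:8][cH:4][c:3]1CC(F)(F)F`

`C=C[N:7]=[N+:5]=[N-:8].FC(F)(F)C[C:3]#[CH:4]>>C=C[n:7]1[n:5][n:8][cH:4][c:3]1CC(F)(F)F`

Taken from left to right as drawn, each of the two reactions is a 1,3-dipolar cycloaddition of an azide to an alkyne.

Same in both members: the alkyne on the left-hand side, with C3 and C4 joined by a triple bond, a hydrogen on C4, and on C3 a methylene carrying a trifluoromethyl group. Beside it stands an azide, a chain N7, N5, N8 linked by double bonds, with a formal plus on N5 and a formal minus on N8. The right-hand side of each reaction is one neutral molecule built on a five-membered ring of three nitrogens and two carbons. Going round that ring: N7, N5, N8, C4, C3. Both members make the same two new bonds, N7-C3 and N8-C4, and the two left-hand molecules become one. As drawn, no bond breaks; the triple bond between C3 and C4 is gone as a triple bond, those two atoms staying bonded inside the ring, and the formal charges on N5 and N8 are gone too. The one changed group sits on N7: an ethyl group in the ethyl member, a vinyl group, with its carbon-carbon double bond, in the vinyl member. N7 takes on a new bond, so the group stands directly on a reacting atom on both sides: on the chain end at left, on the ring nitrogen bonded to C3 at right.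

The four numbers rest on the structures optimised at B3LYP-D3(BJ)/def2-SVP; the four reaction energies are electronic energies, computed for the gas phase; lower means more negative or less positive, and a lower member is named only where the two differ by more than 1.0 kcal/mol; both reaction energies are defined alike: the difference between the separate, relaxed molecules of the two sides, with the left-hand side subtracted. At B3LYP-D3(BJ)/def2-SVP, -76.8 kcal/mol is computed as the reaction energy of the ethyl member, -72.3 kcal/mol as that of the vinyl member; the difference comes to 4.5 kcal/mol, and the lower value belongs to the ethyl member. The reaction energies at ωB97M-V/def2-TZVP are -76.1 kcal/mol (the ethyl member) and -71.7 kcal/mol (the vinyl member), so that the ethyl member lies 4.4 kcal/mol lower. On paper, the vinyl member's reaction forwards and the ethyl member's backwards add up to an exchange, whose energy is the vinyl member's reaction energy less the ethyl member's. On going from B3LYP-D3(BJ)/def2-SVP to ωB97M-V/def2-TZVP the reaction energy of the ethyl member shifts by +0.7 kcal/mol, the one of the vinyl member by +0.6 kcal/mol; that takes the difference from +4.5 kcal/mol to +4.4 kcal/mol: a change of 0.1 kcal/mol. For 697 counted pairs from 504 reactions of the class, a reaction energy shifts by 0.6 kcal/mol in the median, a difference by 0.4 kcal/mol (sizes only); eight in ten differences change by 0.8 kcal/mol at most; of 438 pairs with a lower member at B3LYP-D3(BJ)/def2-SVP, that member is still the lower at ωB97M-V/def2-TZVP in 398, the other one in none, and the call is too close in 40; the pairs counted for the class include this pair. For a pair of the class that was not counted, take the difference at ωB97M-V/def2-TZVP to be its value at B3LYP-D3(BJ)/def2-SVP: within 0.8 kcal/mol of that value eight times out of ten; the ranking is kept in 398 of 438 ranked pairs; a difference changes by 0.4 kcal/mol in the median, a reaction energy on its own shifts by 0.6 kcal/mol: more, though not twice as much; what is measured is the change of level, not the error of either level. Carried over unchanged, this pair's difference would be off by 0.1 kcal/mol, within the 0.8 kcal/mol allowed; at B3LYP-D3(BJ)/def2-SVP as at ωB97M-V/def2-TZVP, the lower reaction energy belongs to the ethyl member.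

How often such an estimate holds was counted on some computed cases of the class; for further cases it may hold less often.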